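Start with what is drawn. The reactant `C[c:8]1[cH:2][c:9](O)[nH][cH:3]1` is a five-membered ring holding one nitrogen, which carries a hydrogen. C9 sits next to that nitrogen and bears a hydroxyl group. C3 sits on the other side of the nitrogen and carries only a hydrogen. C8 holds the methyl group and is bonded to both C3 and C2. C2 is the ring carbon between C8 and C9 and has one hydrogen.

The product `C[C:8]1=[CH:2][C@@:9]2(O)N[C@@H:3]12` keeps every atom and every substituent where it was. What is new is a link across the ring. C9-C3 forms, and it joins the two carbons that flank the nitrogen, so a three-membered ring of C9, C3 and nitrogen appears. The same link closes a four-membered ring of C8, C2, C9 and C3. The two small rings share the new bond. In the drawing of the product the only double bond left is the one from C8 to C2, and C9 and C3 have each become carbons with four single bonds. The reacting atoms C3 and C9 at the transition state form a ring of three atoms with the bridging nitrogen.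

That leaves several things open for a chemist who wants to know what this closure costs. How high is the top of the path? Where on the path does the top lie? How close are C9 and C3 at the start of the stretch in which the bonds change, and how close are they near its end? Does the change run in a single sweep, or is there a pause on the way?

Two conventions are needed to read what comes next. For the energies, barriers are counted from the minimum at the reactant end of the path; unless something else is named they are given in electronic energy, in the gas phase, at B3LYP-D3(BJ)/def2-SVP. For the bonding, by bond order is meant the Wiberg bond order in the IAO basis.

Look at the gap across the ring between C9 and C3, beginning at the reactant end of the stretch. The calculation gives that at 5% of the stretch of the path in which the bonds change the electronic energy at B3LYP-D3(BJ)/def2-SVP in the gas phase is 93.3 kcal/mol above the minimum at the reactant end of the path, with C9-C3 at 2.01 Å (bond order 0.19).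

Next comes the top itself. On its location the calculation gives that the transition state lies at 34% of the stretch of the path in which the bonds change, and judged by how far the bond changes have come, the transition state is central. For its height the calculation gives a barrier of 96.5 kcal/mol in electronic energy above the minimum at the reactant end of the path at B3LYP-D3(BJ)/def2-SVP in the gas phase. On the same geometries the second method gives a barrier of 92.9 kcal/mol in electronic energy above the minimum at the reactant end of the path at ωB97M-V/def2-TZVP//B3LYP-D3(BJ)/def2-SVP in the gas phase.

As for a pause on the way, the calculation finds that the path runs in one stage.

How far along does the new bond pass its midpoint? According to the calculation, C9-C3 reaches half of its change at 42% of the stretch of the path in which the bonds change.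

Now move past the top toward the bicyclic product and look once more at the same pair of carbons and at the energy. There the calculation gives that at 71% of the stretch of the path in which the bonds change the electronic energy at B3LYP-D3(BJ)/def2-SVP in the gas phase is 90.7 kcal/mol above the minimum at the reactant end of the path, with C9-C3 at 1.64 Å (bond order 0.75).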